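`CC(=O)/[CH:1]=[N+:6](\C)[CH2-:9].CNC(=O)[CH:2]=[CH2:4]`

Bonds to make, read straight off the drawing: C1-C4 and C9-C2, in `CC(=O)/[CH:1]=[N+:6](\C)[CH2-:9].CNC(=O)[CH:2]=[CH2:4]>>CNC(=O)[C@H:2]1[CH2:9][N:6](C)[C@H:1](C(C)=O)[CH2:4]1`. Two bonds form, and each joins one partner to the other. C4-C2 drops to a single bond, and so does C1-N6.

Note to self on who is who. The dipole is `CC(=O)/[CH:1]=[N+:6](\C)[CH2-:9]`: C1 carries the acetyl group and one hydrogen, N6 carries a methyl group and the formal positive charge, and C9 is a methylene end with the formal negative charge. C1 and C9 are the two outer atoms of the three-atom unit, with N6 in the middle. The alkene is `CNC(=O)[CH:2]=[CH2:4]`: C2 carries the methylcarbamoyl group, and C4 is the bare methylene end. So C1 goes to the unsubstituted end C4, and C9 goes to the substituted carbon C2.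

The product is `CNC(=O)[C@H:2]1[CH2:9][N:6](C)[C@H:1](C(C)=O)[CH2:4]1`. Its ring has five atoms, one of them nitrogen. In that ring N6 stands between C1 and C9, and the two carbons bearing the acetyl and methylcarbamoyl groups, C1 and C2, are joined through C4. Both C1 and C2 are drawn with a defined configuration.

The step drawn here, read from left to right, is a 1,3-dipolar cycloaddition of an azomethine ylide to an alkene.

The path followed in these notes runs through the exo transition state, with the methylcarbamoyl group as the reference group on the alkene. Two open points to walk through along the path: the position of the transition state and its height.

The setting, unless another is named: electronic energy, B3LYP-D3(BJ)/def2-SVP, the gas phase, with a barrier measured from the complex of the two partners. By bond order is meant the Wiberg bond order in the IAO basis.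

Atoms to watch: C1 with C4, and C9 with C2. At 4% of the stretch of the path in which the bonds change, the electronic energy at B3LYP-D3(BJ)/def2-SVP in the gas phase is 1.1 kcal/mol above the complex of the two partners, with C1-C4 at 2.61 Å (bond order 0.12), C9-C2 at 2.78 Å (0.09). Along the path the bonds change in one stage.

Where does the transition state lie? The transition state is reached at 35% of the stretch of the path in which the bonds change. How far have the bond changes come there? Judged by how far the bond changes have come at the transition state, 27% on average (under 40% early, over 60% late), the transition state is early; the per cent of the stretch says where it lies on the way, which is another measure.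

How high does it stand? The calculation gives a barrier of 3.1 kcal/mol at B3LYP-D3(BJ)/def2-SVP in the gas phase, in electronic energy, above the complex of the two partners. Right beside that stands a barrier of 3.9 kcal/mol at ωB97M-V/def2-TZVP//B3LYP-D3(BJ)/def2-SVP in the gas phase, in electronic energy, above the complex of the two partners.

Back to the two new bonds, C1-C4 and C9-C2. At 96% of the stretch of the path in which the bonds change, the electronic energy at B3LYP-D3(BJ)/def2-SVP in the gas phase is 30.4 kcal/mol below the complex of the two partners, with C1-C4 at 1.63 Å (bond order 0.92), C9-C2 at 1.75 Å (0.86). At 96% of that stretch the path is not yet at its end: the energy there lies 8.4 kcal/mol above the minimum at the product end of the path. The step has a -38.8 kcal/mol reaction energy at B3LYP-D3(BJ)/def2-SVP in the gas phase, in electronic energy, between the minima at the two ends of the path. B3LYP-D3(BJ)/def2-SVP puts this step's reaction energy too high: on the same geometries ωB97M-V/def2-TZVP gives -48.8 kcal/mol.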